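`CC[C:5](=[O:6])/[C:4](F)=[C:9](/C)[O:7][SiH:3](C)C`

As drawn, C4 of `CC[C:5](=[O:6])/[C:4](F)=[C:9](/C)[O:7][SiH:3](C)C` carries a fluorine atom and stands between two carbons: C5, a carbonyl carbon with an ethyl group and the oxygen O6, and C9, a vinylic carbon with a methyl group and the oxygen O7. O7 carries the silicon atom Si3, and Si3 in turn bears one hydrogen and two methyl groups. The reaction as drawn is `CC[C:5](=[O:6])/[C:4](F)=[C:9](/C)[O:7][SiH:3](C)C>>CC/[C:5]([O:6][SiH:3](C)C)=[C:4](\F)[C:9](C)=[O:7]`. As drawn, from left to right, this step is a 1,5-shift of a silyl group between the two oxygens of a silyl enol ether of a 1,3-dicarbonyl compound.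

The atoms O6, C5, C4, C9 and O7 make up an open chain in the reactant, with Si3 attached at the O7 end. Along that chain, O6 is doubly bonded to C5, C5 is singly bonded to C4, C4 is doubly bonded to C9, and C9 is singly bonded to O7. The two ends of the chain differ: ethyl on C5, methyl on C9. Reactant and product are therefore two distinct isomers. Two bonds change at silicon: O6-Si3 forms and O7-Si3 breaks. Four bonds change within the chain: C5-C4 rises to a double bond, C4-C9 drops to a single bond, C9-O7 rises to a double bond, and O6-C5 drops to a single bond. The fluorine on C4, the ethyl group on C5, the methyl group on C9 and the three groups on Si3 keep their attachments. The new compound `CC/[C:5]([O:6][SiH:3](C)C)=[C:4](\F)[C:9](C)=[O:7]` is a silyl enol ether with its silyl group on O6 and a methyl ketone at C9.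

Electronic energies in the gas phase, barriers from the reactant at its lowest located minimum; both levels on geometries from B3LYP-D3(BJ)/def2-SVP. This step's barrier reads 11.6 kcal/mol at M06-2X/def2-TZVP and 9.8 kcal/mol at ωB97M-V/def2-TZVP, a move by -1.8 kcal/mol. Of its class 96 steps are computed alike: for them that move has a median of -1.3 kcal/mol, and eight of ten lie between -1.8 kcal/mol and -0.6 kcal/mol: this step lies at the lower edge of that span. What to allow for on a next step of this class computed alike: 0.7 kcal/mol around the barrier at M06-2X/def2-TZVP with the class's median added, as in eight of ten or more of these steps. For this step the sum is 10.3 kcal/mol and the barrier at ωB97M-V/def2-TZVP 9.8 kcal/mol: 0.5 kcal/mol apart, within the allowance; with nothing added the two barriers lie 1.8 kcal/mol apart; this step is one of the 96 steps counted.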